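`CC(=O)N(C)[C:1]1=[CH:2][CH2:6][S:9](=O)(=O)[C:8]1(C)C`

A: Start with the ring as drawn. It has five atoms: C1, C2, C6, S9 and C8. S9 carries two oxygens and is bonded to both C6 and C8. C6 is a methylene group, and C8 carries two methyl groups.

B: And the double bond?

A: It joins C1 and C2. C2 bears one hydrogen. C1 bears a nitrogen, and that nitrogen carries a methyl group and an acetyl group. C1 is also joined to C8, so the nitrogen stands next to the carbon with the two methyl groups.

B: Write the step out.

A: The step as drawn is `CC(=O)N(C)[C:1]1=[CH:2][CH2:6][S:9](=O)(=O)[C:8]1(C)C>>CC(=O)N(C)[C:1]([CH:2]=[CH2:6])=[C:8](C)C.O=[S:9]=O`.

A: The step drawn here, read from left to right, is a cheletropic loss of sulfur dioxide from a 3-sulfolene to a diene.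

B: Which bonds change in the drawing?

A: Two bonds break, C6-S9 and C8-S9, and S9 leaves with its two oxygens. In the drawing, C6-C2 rises to a double bond, C1-C8 rises to a double bond, and C2-C1 drops to a single bond.

B: What does the organic product look like?

A: C6, C2, C1 and C8 form a chain of four carbons, with a double bond at each end of it. The nitrogen stays on C1, and the two methyl groups stay on C8.

B: Settle the conventions for the numbers.

A: Here, energies are given in electronic energy at B3LYP-D3(BJ)/def2-SVP in the gas phase and a barrier is counted from the minimum at the reactant end of the path, unless something else is named. Also, bond orders are Wiberg bond orders in the IAO basis.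

B: How high is the barrier?

A: The calculation finds an 18.6 kcal/mol barrier in electronic energy above the minimum at the reactant end of the path at B3LYP-D3(BJ)/def2-SVP in the gas phase. Beside it stands a 32.7 kcal/mol barrier in electronic energy above the minimum at the reactant end of the path at ωB97M-V/def2-TZVP//B3LYP-D3(BJ)/def2-SVP in the gas phase.

B: Where does the transition state lie?

A: The transition state is reached at 43% of the stretch of the path in which the bonds change.

B: Is that early or late for the two breaking bonds?

A: Early or late is judged here by the bond orders: on average the two breaking bonds have come 56% of their way at the transition state (early under 40%, late over 60%), which makes it central; the place on the way, in per cent of the stretch, is a second measure.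

B: What are the distances from S9 to C6 and to C8 at the top of the climb?

A: At 43% of the stretch of the path in which the bonds change, the electronic energy at B3LYP-D3(BJ)/def2-SVP in the gas phase is 18.6 kcal/mol above the minimum at the reactant end of the path, with C6-S9 at 2.41 Å (bond order 0.30), C8-S9 at 2.26 Å (0.36).

B: And those two distances beyond the top, on the way to the products?

A: At 76% of that stretch the energy is 12.6 kcal/mol, with C6-S9 at 2.78 Å (bond order 0.08), C8-S9 at 2.56 Å (0.15). The point at 76% of that stretch is not the path's end: its energy stands 12.4 kcal/mol above the minimum at the product end of the path. The step carries a 0.2 kcal/mol reaction energy in electronic energy between the minima at the two ends of the path at B3LYP-D3(BJ)/def2-SVP in the gas phase. B3LYP-D3(BJ)/def2-SVP puts this step's reaction energy too low: on the same geometries ωB97M-V/def2-TZVP gives +12.8 kcal/mol.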